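`[H]/N=C(\[C:8](N)=[C:1](O)O)[NH2:9]`

Read off the drawing, C1 carries two hydroxyl groups and C8 carries an amino group, and the two carbons are joined by a double bond in the reaction `[H]/N=C(\[C:8](N)=[C:1](O)O)[NH2:9]>>[H]/N=C1\[C-:8](N)[C:1](O)(O)[NH2+:9]1`. In this step a carbon-nitrogen bond forms and a carbon-carbon double bond becomes a single bond; the steps of its class, steps that start from one molecule, taken from a public data set and computed anew, all share this pattern of bonds between the same elements. For the class it counts which bonds change and which of them share an atom, nothing else in the molecule; no member has more than 10 non-hydrogen atoms.

The reactant is one open chain with no ring. C8 is bonded to C1 on one side and to an amidine carbon on the other. That amidine carbon holds two nitrogens: an imine nitrogen with one hydrogen, joined by a double bond, and N9, an amino nitrogen with two hydrogens. N9 stands two bonds from C8 and three bonds from C1. No charge is drawn anywhere on the reactant. In the step, the amino nitrogen N9 bonds to C1: C1-N9 forms, and C1-C8 drops to a single bond. The product is drawn with a four-membered ring of three carbons and one nitrogen. In it C1 is a saturated carbon with N9 as its new neighbour beside its two hydroxyl groups, N9 bears two hydrogens and a formal positive charge, and C8 bears its amino group and a formal negative charge.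

Counted from the minimum at the reactant end of the path: electronic energies, gas phase, geometries from B3LYP-D3(BJ)/def2-SVP throughout. -3.3 kcal/mol: by so much this step's barrier moves from B3LYP-D3(BJ)/def2-SVP, 52.7 kcal/mol, to ωB97M-V/def2-TZVP, 49.4 kcal/mol. Its class, 96 steps computed alike, has a median of -0.5 kcal/mol for that change, with eight of ten from -3.4 kcal/mol to +2.8 kcal/mol: this step lies inside that span. The class's median move is small, -0.5 kcal/mol, so it is the allowance that counts; take the barrier at B3LYP-D3(BJ)/def2-SVP of a next step computed alike and add the median of its class; the barrier at ωB97M-V/def2-TZVP should lie within 3.3 kcal/mol of that: of the steps counted, eight of ten or more bear that out. On this step itself the barrier at B3LYP-D3(BJ)/def2-SVP lies 3.3 kcal/mol from the one at ωB97M-V/def2-TZVP; the median added brings it to 52.2 kcal/mol, 2.8 kcal/mol away: within the allowance. This step is one of the 96 steps counted.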